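`C[n:5]1[n:1][c:2](-c2ccc(C#N)cc2)[o:7][c:6]1=O`

The question is which bonds change between which atoms in this step, and what barrier the calculation gives it. A methyl group stands on N5, a benzene ring with a cyano group para to its bond to C2 stands on C2, and a carbonyl oxygen stands on C6; N1 and O7 carry no group. The step as drawn is `C[n:5]1[n:1][c:2](-c2ccc(C#N)cc2)[o:7][c:6]1=O>>C[N-:5][N+:1]#[C:2]c1ccc(C#N)cc1.O=[C:6]=[O:7]`. As drawn, from left to right, this step is a loss of carbon dioxide from a 1,3,4-oxadiazol-2(3H)-one to a nitrile imine.

The reactant is a neutral five-membered ring in which N5 is bonded to N1 and C6, C2 to N1 and O7, and C6 to O7. Two ring bonds break, C2-O7 and N5-C6. These two breaks split the ring into two fragments, and one molecule gives two. One fragment holds C6, O7 and the carbonyl oxygen: C6-O7 rises to a double bond, and C6, bonded to three atoms in the reactant, is bonded to two oxygens in carbon dioxide. The other fragment is an open chain of N5, N1 and C2. C2-N1, drawn double in the ring, is drawn triple in the product, where C2 is bonded to N1 and the benzene ring. N5 is bonded to N1 and the methyl carbon in the product; it bears a formal negative charge and N1 a formal positive charge.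

The geometries are those optimised in the gas phase, and a solvent model enters by single-point energies on them; the barriers told here are electronic energies, all at B3LYP-D3(BJ)/def2-SVP; every barrier is taken from the reactant at its lowest located minimum. This step's barrier stands at 55.7 kcal/mol in the gas phase and at 54.1 kcal/mol in a conductor-like polarizable continuum model of toluene, and the shift is -1.6 kcal/mol. Looking at all 111 counted steps of this class, the shifts centre on a median of -2.1 kcal/mol, with eight of ten inside -2.8 kcal/mol to -1.4 kcal/mol; this step, itself counted, lies within that span. Where a further step of this class comes in, the barrier in the conductor-like model of toluene is estimated as the one in the gas phase less 2.1 kcal/mol, plus or minus 0.7 kcal/mol, the farthest that the span runs from its median; the margin tells how well the one medium's barrier can stand in for the other's, nothing on the continuum model's accuracy. On the present step 55.7 kcal/mol less 2.1 kcal/mol comes out at 53.6 kcal/mol; computed in the conductor-like model of toluene, the barrier is 54.1 kcal/mol, and that leaves 0.5 kcal/mol, inside the margin; had nothing been taken off, 1.6 kcal/mol would lie between the two.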